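`COCc1ccc(-[c:5]2[n:2][n:6][n:8](C)[n:3]2)cc1`

What does this step do to its bonds, and what barrier does it carry?

The carbon C5 bears a benzene ring whose para position holds a methoxymethyl group, the nitrogen N8 bears a methyl group, and N2, N6 and N3 bear no substituent: `COCc1ccc(-[c:5]2[n:2][n:6][n:8](C)[n:3]2)cc1>>COCc1ccc([C:5]#[N+:3][N-:8]C)cc1.[N:2]#[N:6]`. As drawn, from left to right, this step is a loss of dinitrogen from a 2,5-disubstituted tetrazole to a nitrile imine.

The reactant `COCc1ccc(-[c:5]2[n:2][n:6][n:8](C)[n:3]2)cc1` holds a five-membered ring of one carbon and four nitrogens. Going round it, the atoms run C5, N2, N6, N8, N3 and back to C5. N3 is therefore the ring neighbour of both C5 and N8, while N2 and N6 lie next to each other on the opposite side of the ring. Two ring bonds break: C5-N2 at one end of the pair of nitrogens and N8-N6 at the other. These two breaks cut N2 and N6 out of the ring as one unit. The atoms C5, N3 and N8 remain as an open chain. No bond forms between atoms that were apart in the reactant. The benzene ring, its methoxymethyl group and the methyl group take no part in the bond changes as drawn.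

Two molecules stand on the product side. N2 and N6 now make up `[N:2]#[N:6]`, with N6-N2 drawn as a triple bond. In `C[N-:8][N+:3]#[C:5]c1ccc(COC)cc1`, C5 bears the benzene ring and C5-N3 is drawn as a triple bond. N3 carries a formal positive charge, and N8, with its methyl group, carries a formal negative charge.

The geometries come from B3LYP-D3(BJ)/def2-SVP; the barriers, electronic energies in the gas phase, count from the reactant at its lowest located minimum. This step's barrier is 44.1 kcal/mol at B3LYP-D3(BJ)/def2-SVP and 40.3 kcal/mol at B3LYP-D3(BJ)/def2-TZVP: it moves by -3.8 kcal/mol. Among the 125 steps of its class computed alike the median move is -3.5 kcal/mol; between -3.8 kcal/mol and -3.2 kcal/mol lie eight of ten: this step lies at the lower edge of that span. For a next step of this class computed alike: add the class's median to the barrier at B3LYP-D3(BJ)/def2-SVP and allow for 0.3 kcal/mol: so near the sum came to the barrier at B3LYP-D3(BJ)/def2-TZVP in eight of ten or more of these steps. This step's own sum, 40.6 kcal/mol, misses its barrier at B3LYP-D3(BJ)/def2-TZVP by 0.3 kcal/mol: within the allowance.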